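Look first at what sits on the reacting atoms in `CC(=O)[CH:2]=[N+:7]=[N-:3].C[C:5]#[C:1]Cc1ccccc1>>CC(=O)[C@@H:2]1[N:7]=[N:3][C:5](C)=[C:1]1Cc1ccccc1`. C2 carries an acetyl group and one hydrogen, and it is bonded to N7, the middle nitrogen of the diazo unit, with N3 as the terminal nitrogen. Across the triple bond, C1 carries the benzyl group and C5 carries a methyl group. What has to change? Two bonds form, C2-C1 and N3-C5. C2-N7 drops to a single bond, and C1-C5 drops to a double bond. The ring of the product has five atoms: C2, N7, N3, C5 and C1. The step drawn here, read from left to right, is a 1,3-dipolar cycloaddition of a diazo compound to an alkyne.

How high should the climb be? The forecaster reasoned that the acetyl group would lower the frontier orbitals of the dipole. It judged the unactivated alkyne to be a poor dipolarophile. The forecaster concluded that the orbital gap would be large. And the energy of the whole step? The forecaster argued that trading a triple bond and a diazo unit for two sigma bonds and a ring double bond should run strongly downhill. It reasoned that lost carbonyl conjugation with the dipole would trim that gain.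

Now to the numbers. For what comes next, energies are given in electronic energy at ωB97M-V/def2-TZVP//B3LYP-D3(BJ)/def2-SVP in the gas phase and a barrier is counted from the separated molecules, unless something else is named. The calculation finds a barrier of 18.2 kcal/mol in electronic energy above the separated molecules at ωB97M-V/def2-TZVP//B3LYP-D3(BJ)/def2-SVP in the gas phase. The blind forecast of 22.0 kcal/mol for the barrier in electronic energy above the separated molecules at ωB97M-V/def2-TZVP//B3LYP-D3(BJ)/def2-SVP in the gas phase proved 3.8 kcal/mol too high.

Is that the only number you can call the barrier? Bring in zero-point energy and you arrive at a barrier of 19.7 kcal/mol in electronic energy with zero-point energy above the separated molecules at ωB97M-V/def2-TZVP//B3LYP-D3(BJ)/def2-SVP in the gas phase. The enthalpy of activation is the heat content of the saddle point minus that of the separated molecules, with vibrations and thermal motion included. For this step, the enthalpy column holds a barrier of 19.0 kcal/mol in enthalpy above the separated molecules at ωB97M-V/def2-TZVP//B3LYP-D3(BJ)/def2-SVP in the gas phase.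

What about free energy? The saddle point then stands at a barrier of 34.3 kcal/mol in free energy (harmonic, 1 atm) above the separated molecules at ωB97M-V/def2-TZVP//B3LYP-D3(BJ)/def2-SVP in the gas phase. The barrier, counted from the separated molecules, rises by 16.1 kcal/mol when free energy (harmonic, 1 atm) takes the place of electronic energy at B3LYP-D3(BJ)/def2-SVP in the gas phase. Treat the low modes after Grimme and you have a barrier of 34.3 kcal/mol in free energy (low modes after Grimme, 1 atm) above the separated molecules at ωB97M-V/def2-TZVP//B3LYP-D3(BJ)/def2-SVP in the gas phase. Switch the standard state and you get a barrier of 32.4 kcal/mol in free energy (harmonic, 1 M) above the separated molecules at ωB97M-V/def2-TZVP//B3LYP-D3(BJ)/def2-SVP in the gas phase. With both choices made, the figure is a barrier of 32.4 kcal/mol in free energy (low modes after Grimme, 1 M) above the separated molecules at ωB97M-V/def2-TZVP//B3LYP-D3(BJ)/def2-SVP in the gas phase.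

Where does the step lead? The path ends in a reaction energy that comes to -38.6 kcal/mol in electronic energy between the minima at the two ends of the path at B3LYP-D3(BJ)/def2-SVP in the gas phase. The calculation also has a reaction energy that comes to -42.7 kcal/mol in electronic energy between the minima at the two ends of the path at ωB97M-V/def2-TZVP//B3LYP-D3(BJ)/def2-SVP in the gas phase. Last comes a reaction energy that comes to -51.2 kcal/mol in electronic energy between the separate, relaxed molecules of the two sides at ωB97M-V/def2-TZVP//B3LYP-D3(BJ)/def2-SVP in the gas phase. The blind forecast of -45.0 kcal/mol for the reaction energy in electronic energy between the separate, relaxed molecules of the two sides at ωB97M-V/def2-TZVP//B3LYP-D3(BJ)/def2-SVP in the gas phase proved 6.2 kcal/mol too high.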